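`CC(=O)c1ccc([C:8](=O)[O:2]/[CH:6]=[CH:3]\[C:1](C)=[O:9])cc1`

O9-C8 has to be made and O2-C8 has to be broken in `CC(=O)c1ccc([C:8](=O)[O:2]/[CH:6]=[CH:3]\[C:1](C)=[O:9])cc1>>CC(=O)c1ccc([C:8](=O)[O:9]/[C:1](C)=[CH:3]\[CH:6]=[O:2])cc1`. As drawn, from left to right, this step is a 1,5-shift of an acyl group between the two oxygens of an enol ester of a 1,3-dicarbonyl compound.

The starting molecule is a benzoate ester. C8 is its acyl carbon: it carries a doubly bonded oxygen, the benzene ring and the single-bonded ester oxygen O2. The ring has a second substituent, an acetyl group, para to C8, and that group takes no part in the bond changes. O2 is joined to C6, a vinyl carbon with one hydrogen. C6 is double-bonded to C3, which also has one hydrogen, and as drawn O2 and C1 stand cis across that double bond. C1 is a ketone carbon: it carries a methyl group and is double-bonded to O9. So the atoms O2, C6, C3, C1 and O9 make an open chain of five with an oxygen at each end, and the acyl group sits on one of those oxygens.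

The acyl carbon changes partner, and the bonds along the chain change with it. C1-C3 rises to a double bond and C6-O2 rises to a double bond, while O9-C1 drops to a single bond and C3-C6 drops to a single bond. C8 keeps its ring and its doubly bonded oxygen. In the product the ester link stands on O9, C1 is an enol carbon bearing the methyl group and that oxygen, and C6 is an aldehyde carbon with O2 as its carbonyl oxygen. As drawn, O9 and C6 stand cis across the new double bond.

Electronic energies in the gas phase, barriers from the reactant at its lowest located minimum; both levels on geometries from B3LYP-D3(BJ)/def2-SVP. -1.8 kcal/mol: by so much this step's barrier moves from B3LYP/def2-SVP, 20.7 kcal/mol, to B3LYP-D3(BJ)/def2-SVP, 18.9 kcal/mol. Among the 160 steps of its class computed alike the median move is -0.1 kcal/mol; between -1.7 kcal/mol and +0.3 kcal/mol lie eight of ten: this step lies under the lower end of that span. Between B3LYP/def2-SVP and B3LYP-D3(BJ)/def2-SVP the class's median move is small, -0.1 kcal/mol: on a next step of this class computed alike it is the allowance that counts: 1.6 kcal/mol around the barrier at B3LYP/def2-SVP with the median added, as in eight of ten or more of these steps. On this step itself 20.7 kcal/mol with the median added gives 20.6 kcal/mol, 1.7 kcal/mol from the 18.9 kcal/mol at B3LYP-D3(BJ)/def2-SVP: outside that allowance.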